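`N[N:7]1[N:2]=[C:5]1[C-:3]=[NH2+:4]`

A: Begin with the bonds. N7-C5 breaks, and that is the only bond of `N[N:7]1[N:2]=[C:5]1[C-:3]=[NH2+:4]` that is given up altogether. Nothing new is formed between atoms that were apart.

B: And the rest of the skeleton?

A: It is redrawn. N7-N2 rises to a double bond. N2-C5 drops to a single bond. C5-C3 is drawn single in the reactant and triple in `N/[N:7]=[N:2]/[C:5]#[C:3][NH2:4]`. N4-C3 drops to a single bond, and with it the formal charges on C3 and N4 vanish.

B: So the small ring of N7, N2 and C5 opens, and a chain remains, with an amino group at each end. What does the saddle point look like?

A: The reacting atoms form a ring of three atoms there. The saddle point and the minima on both sides of it were optimised at B3LYP-D3(BJ)/def2-SVP; each other level is a single point on those structures.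

B: Then my questions are plain. How high is the climb out of the reactant minimum? How does the number move when the level changes? State your conventions before any energy.

A: For everything that comes now, barriers are counted from the minimum at the reactant end of the path; unless something else is named they are given in electronic energy, in the gas phase, at B3LYP-D3(BJ)/def2-SVP. The ring opening then comes out with a 5.0 kcal/mol barrier in electronic energy above the minimum at the reactant end of the path at B3LYP-D3(BJ)/def2-SVP in the gas phase.

B: And across the step as a whole?

A: The two ends are separated by a -43.4 kcal/mol reaction energy in electronic energy between the minima at the two ends of the path at B3LYP-D3(BJ)/def2-SVP in the gas phase.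

B: Which single point comes next?

A: That single point yields a 4.2 kcal/mol barrier in electronic energy above the minimum at the reactant end of the path at B3LYP/def2-SVP//B3LYP-D3(BJ)/def2-SVP in the gas phase. Against the geometry's own level, in electronic energy in the gas phase, the change from B3LYP-D3(BJ)/def2-SVP to B3LYP/def2-SVP//B3LYP-D3(BJ)/def2-SVP moves the barrier, counted from the minimum at the reactant end of the path, by 0.8 kcal/mol, which counts as about the same. For the reaction energy I find a -44.8 kcal/mol reaction energy in electronic energy between the minima at the two ends of the path at B3LYP/def2-SVP//B3LYP-D3(BJ)/def2-SVP in the gas phase.

B: Go on to the two levels with the other basis set. Which way do they shift the barrier?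

A: One at a time. The next single point has a 10.4 kcal/mol barrier in electronic energy above the minimum at the reactant end of the path at M06-2X/def2-TZVP//B3LYP-D3(BJ)/def2-SVP in the gas phase. As for the shift, in electronic energy in the gas phase, the change from B3LYP-D3(BJ)/def2-SVP to M06-2X/def2-TZVP//B3LYP-D3(BJ)/def2-SVP raises the barrier, counted from the minimum at the reactant end of the path, by 5.4 kcal/mol. The step as a whole is given a -39.7 kcal/mol reaction energy in electronic energy between the minima at the two ends of the path at M06-2X/def2-TZVP//B3LYP-D3(BJ)/def2-SVP in the gas phase.

B: And the remaining one?

A: Here the ring opening carries a 12.0 kcal/mol barrier in electronic energy above the minimum at the reactant end of the path at ωB97M-V/def2-TZVP//B3LYP-D3(BJ)/def2-SVP in the gas phase, and the computed energy of the step is a -36.1 kcal/mol reaction energy in electronic energy between the minima at the two ends of the path at ωB97M-V/def2-TZVP//B3LYP-D3(BJ)/def2-SVP in the gas phase.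

B: The shift, to close?

A: Set beside the starting value, in electronic energy in the gas phase, the change from B3LYP-D3(BJ)/def2-SVP to ωB97M-V/def2-TZVP//B3LYP-D3(BJ)/def2-SVP raises the barrier, counted from the minimum at the reactant end of the path, by 6.9 kcal/mol.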